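Notes to self on the ethynyl shift in `C#CC(=C)C(N)=O`, forecast against calculation. The forecaster thought at once of a shift of an alkynyl group across a three-atom frame. What the drawn structures show is plain enough: in `C#[C:2][C:4](=C)[C:1](N)=[O:7]` the ethynyl carbon C2 sits on C4, and in `C#[C:2][O:7][C:1](N)=[C:4]=C` it sits on O7. The C2-O7 bond forms and the C4-C2 bond breaks. C1-C4 rises to a double bond, and C1-O7 drops to a single bond. The reacting atoms C2, C4, C1 and O7 close a ring of four atoms at the transition state.

Now the reasoning behind the guesses. The forecaster reasoned that nothing assists the migration, so that the whole cost would fall on stretching a strong carbon-carbon bond. It thought that only a weaker, still forming carbon-oxygen bond and a developing allene would pay any of that back. The forecaster judged the reactant to be well stabilised by the amide nitrogen and by the conjugation of the methylene and alkyne units with the carbonyl group. The product was expected to be the poorer structure, having traded its carbonyl double bond for a single bond to oxygen and taken on a cumulated pair of double bonds. From this the forecaster inferred a step that costs energy, and it reasoned that the transition state of such a step should lie toward the product side. It pictured the breaking bond as already long there and expected the forming bond to be fairly developed. The forecaster argued further that a linear alkyne carbon could not bridge two atoms without paying for the distortion, and it thought that the amino group on C1 would do little to ease the cleavage. The barrier was therefore expected to be of the size that the forecaster associated with uncatalysed shifts of a carbon group.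

On to the optimised structures, geometry ahead of energy. The bond being made is the place to start: the saddle point has C2-O7 measuring 1.42 Å at the transition state, to be set beside C2-O7 measuring 1.30 Å at the product end of the path. For this distance, the blind forecast of 1.85 Å for C2-O7 at the transition state came out 0.43 Å too long. The bond being given up starts with C4-C2 measuring 1.43 Å at the reactant end of the path, and the saddle point shows C4-C2 measuring 1.90 Å at the transition state. The forecast of 2.05 Å for C4-C2 came out 0.15 Å too long, which counts as a hit.

How far along are the two bonds? A convention to note down: the bond orders are of Wiberg's kind, in the IAO basis and the charges are IAO charges, at B3LYP-D3(BJ)/def2-SVP. By that count C2-O7 has covered 79% of the way to its product bond order at the transition state, and C4-C2 has covered 56% of the way to its product bond order. Also worth keeping: on average the two forming and breaking bonds stand at 68% of their change in bond order. The two bonds that only change order carry a bond order of 1.32 for C1-C4 and a bond order of 1.11 for C1-O7. The charges go with this: O7 has -0.46 e on O7 at the reactant end of the path and -0.28 e on O7 at the transition state. On the position of the saddle point along the path, the blind forecast that the transition state would be late holds: the transition state is late.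

Energies come at the end, and their convention needs stating: energies are given in electronic energy at ωB97M-V/def2-TZVP//B3LYP-D3(BJ)/def2-SVP in the gas phase, unless something else is named, and a barrier is counted from the minimum at the reactant end of the path. Between the two ends the calculation finds a reaction energy in electronic energy between the minima at the two ends of the path at ωB97M-V/def2-TZVP//B3LYP-D3(BJ)/def2-SVP in the gas phase that comes to 59.2 kcal/mol. A check with another functional yields a 95.0 kcal/mol barrier in electronic energy above the minimum at the reactant end of the path at M06-2X/def2-TZVP//B3LYP-D3(BJ)/def2-SVP in the gas phase. The number to remember for this step is a 95.6 kcal/mol barrier in electronic energy above the minimum at the reactant end of the path at ωB97M-V/def2-TZVP//B3LYP-D3(BJ)/def2-SVP in the gas phase. Against that height, the blind forecast of 58.0 kcal/mol for the barrier in electronic energy above the minimum at the reactant end of the path at ωB97M-V/def2-TZVP//B3LYP-D3(BJ)/def2-SVP in the gas phase came out 37.6 kcal/mol too low.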